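A methyl group sits on each nitrogen of the carbodiimide `C[N:7]=[C:9]=[N:6]C`: one on N7 and one on N6. Between these two nitrogens stands C9, which is double-bonded to both and carries no further group. The other molecule is the carboxylic acid `Fc1c(F)c(F)c([C:5](=[O:4])[OH:8])c(F)c1F`. Its carboxyl carbon C5 holds the doubly bonded oxygen O4 and the hydroxyl oxygen O8, and O8 bears the hydrogen H8. The third substituent on C5 is a pentafluorophenyl group. That ring has six carbon atoms: one is joined to the carboxyl carbon, and the other five each carry a fluorine atom, so both ring positions next to the point of attachment bear fluorine. Neither molecule carries a formal charge. The reaction as drawn is `C[N:7]=[C:9]=[N:6]C.Fc1c(F)c(F)c([C:5](=[O:4])[OH:8])c(F)c1F>>C[NH:7]/[C:9](=[N:6]/C)[O:4][C:5](c1c(F)c(F)c(F)c(F)c1F)=[O:8]`. The step drawn here, read from left to right, is an addition of a carboxylic acid to a carbodiimide over a ring of six, giving the O-acylisourea. Three bonds are made or broken in the drawing: two form and one breaks. O8-H8 breaks, and N7-H8 forms, so H8 passes from the oxygen O8 of the acid to the nitrogen N7 of the carbodiimide. C9-O4 forms, and this new bond joins the central carbon of the carbodiimide to the former carbonyl oxygen of the acid. All of this belongs to the same step. The bonds around these atoms are redrawn as well. N7-C9 drops to a single bond, and N7 then carries its methyl group, the former H8 and C9. N6 keeps its methyl group and takes up no hydrogen. On the acid side, O4-C5 drops to a single bond and C5-O8 rises to a double bond. The two oxygens thereby exchange their roles: O4 becomes the oxygen that bridges C5 and C9, and O8 becomes the carbonyl oxygen. In the product `C[NH:7]/[C:9](=[N:6]/C)[O:4][C:5](c1c(F)c(F)c(F)c(F)c1F)=[O:8]`, C9 is bonded to N7, N6 and O4, while C5 is bonded to O4, O8 and the pentafluorophenyl group. The product holds every atom of both reactants. Each methyl group stays on its nitrogen, and the five fluorine atoms stay on the ring. How far a bond has come means the share that it has made of its change in Wiberg bond order between the path's two ends; energies are electronic, at B3LYP-D3(BJ)/def2-SVP, in the gas phase, counted from the complex of the two partners. 12.8 kcal/mol is the barrier, -5.4 kcal/mol the reaction energy. The saddle point in numbers: N7-H8 1.11 Å (bond order 0.62), C9-O4 2.15 Å (bond order 0.19) and O8-H8 1.44 Å (bond order 0.24). At the saddle point the three forming and breaking bonds have come 52% of their way on the mean; its class, 47 steps computed alike, has a median of 48%, with eight of ten from 43% to 51%: this step lies at the upper edge of that span, within a point of its end. Halved at the median of their reaction energies, -5.9 kcal/mol, these steps show a median of 47% at the saddle points of the more downhill half and of 50% in the other half: in this class the bonds have come less far at the saddle points of the more downhill steps; this step is of the less downhill half. The 167 classes computed alike, cut in three by their median reaction energies: in the most downhill third (-107.9 kcal/mol to -35.0 kcal/mol) the classes' saddle points lie at a median of 26%, in the middle third at 39%, in the third at the uphill end (-7.8 kcal/mol to +38.4 kcal/mol) at 51%; this step's class, at -5.9 kcal/mol, is of the last third; for related steps textbooks know this direction, the more downhill the earlier the saddle point, as the Hammond postulate. In this step's class the bonds have come within 5 points of the class's median in eight of ten or more of the steps: so much to allow for on a next step of the class; less far the more downhill that next step is.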